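Notes to self on `C[C:5]12N[C:8]1(N)[CH:9]=[N:6]2>>C[c:5]1[nH][c:8](N)[cH:9][n:6]1`. Start from the drawing of the reactant `C[C:5]12N[C:8]1(N)[CH:9]=[N:6]2`. C5 carries a methyl group and is bonded to the ring nitrogen that bears a hydrogen, to N6 and to C8. C8 carries the amino group and is bonded to that same nitrogen, to C9 and to C5. C9 has one hydrogen and is drawn with a double bond to N6. The bond C8-C5 is shared by two small rings: a three-membered ring made of C5, C8 and the nitrogen with its hydrogen, and a four-membered ring made of C5, C8, C9 and N6.

Now the product `C[c:5]1[nH][c:8](N)[cH:9][n:6]1`. It is a single five-membered ring, with the methyl group still on C5 and the amino group still on C8. All ring atoms are the same atoms as in the reactant. The only bond that disappears from the drawing is the shared one: C8-C5 breaks. No new bond between atoms is drawn. The remaining changes are in the bond orders around C8, C9, N6 and C5, where the product is drawn with a delocalised ring.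

The saddle point and the minima on both sides of it were optimised at B3LYP-D3(BJ)/def2-SVP. Every other level below is a single point on those structures.

Questions to carry along. How high is the barrier for opening the shared bond? What energy separates the two minima? By how much does the barrier differ when another level is put on the same structures?

Convention before any energy: unless something else is named, an energy here is an electronic energy at B3LYP-D3(BJ)/def2-SVP in the gas phase, and a barrier is counted from the minimum at the reactant end of the path.

For the geometry's own level, the climb comes out as a barrier of 24.7 kcal/mol in electronic energy above the minimum at the reactant end of the path at B3LYP-D3(BJ)/def2-SVP in the gas phase. The two ends of the path are separated by a reaction energy in electronic energy between the minima at the two ends of the path at B3LYP-D3(BJ)/def2-SVP in the gas phase that comes to -85.2 kcal/mol.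

Next, the same level with the dispersion term left out. Here I get a barrier of 25.2 kcal/mol in electronic energy above the minimum at the reactant end of the path at B3LYP/def2-SVP//B3LYP-D3(BJ)/def2-SVP in the gas phase. As for the term itself, at B3LYP-D3(BJ)/def2-SVP, in electronic energy, the D3(BJ) dispersion term moves the barrier, counted from the minimum at the reactant end of the path, by 0.5 kcal/mol, which counts as about the same. The companion number for the two minima is a reaction energy in electronic energy between the minima at the two ends of the path at B3LYP/def2-SVP//B3LYP-D3(BJ)/def2-SVP in the gas phase that comes to -85.3 kcal/mol.

Then come the two levels with the other basis set. The single points yield a barrier of 30.5 kcal/mol in electronic energy above the minimum at the reactant end of the path at M06-2X/def2-TZVP//B3LYP-D3(BJ)/def2-SVP in the gas phase. Against the geometry's own level, going from B3LYP-D3(BJ)/def2-SVP to M06-2X/def2-TZVP//B3LYP-D3(BJ)/def2-SVP, in electronic energy in the gas phase, raises the barrier, counted from the minimum at the reactant end of the path, by 5.8 kcal/mol. Beside it stands a reaction energy in electronic energy between the minima at the two ends of the path at M06-2X/def2-TZVP//B3LYP-D3(BJ)/def2-SVP in the gas phase that comes to -79.5 kcal/mol.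

Last level on my list. The saddle point now sits at a barrier of 31.4 kcal/mol in electronic energy above the minimum at the reactant end of the path at ωB97M-V/def2-TZVP//B3LYP-D3(BJ)/def2-SVP in the gas phase. The path's ends come with a reaction energy in electronic energy between the minima at the two ends of the path at ωB97M-V/def2-TZVP//B3LYP-D3(BJ)/def2-SVP in the gas phase that comes to -77.9 kcal/mol. For the comparison with the starting level, going from B3LYP-D3(BJ)/def2-SVP to ωB97M-V/def2-TZVP//B3LYP-D3(BJ)/def2-SVP, in electronic energy in the gas phase, raises the barrier, counted from the minimum at the reactant end of the path, by 6.7 kcal/mol.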